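What sits on the reacting atoms? The step as drawn is `C[C:1]1(C)[C:3](=O)[O:6][C@@H:5]1c1ccncc1>>C[C:1](C)=[CH:5]c1ccncc1.O=[C:3]=[O:6]`. C1 carries two methyl groups, C5 carries one hydrogen and a pyridine ring, and C3 bears the carbonyl oxygen. The reactant's ring has four atoms: C1, C3, O6 and C5. C1-C3 breaks, C5-O6 breaks, C1-C5 rises to a double bond, and O6-C3 gains double-bond character.

As drawn, from left to right, this step is a loss of carbon dioxide from a beta-lactone ([2+2] cycloreversion to an alkene).

What can the structures promise before any number? The forecaster reasoned that positive charge would build on C5 at the saddle point. It expected the pyridine ring to ease that charge, though less than a plain phenyl ring would. The forecaster judged that a conjugated alkene with three substituents would ease both the barrier and the reaction energy. It expected the opening of the four-membered ring and the formation of carbon dioxide to outweigh the loss of two single bonds, so that the step would release energy.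

How high is the climb, and what exactly is being counted? The convention has to be fixed beforehand: energies are given in electronic energy at ωB97M-V/def2-TZVP//B3LYP-D3(BJ)/def2-SVP in the gas phase, unless something else is named, and a barrier is counted from the reactant at its lowest located minimum. The calculation arrives at a 45.7 kcal/mol barrier in electronic energy above the reactant at its lowest located minimum at ωB97M-V/def2-TZVP//B3LYP-D3(BJ)/def2-SVP in the gas phase. The blind forecast of 32.0 kcal/mol for the barrier in electronic energy above the reactant at its lowest located minimum at ωB97M-V/def2-TZVP//B3LYP-D3(BJ)/def2-SVP in the gas phase came out 13.7 kcal/mol too low.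

What does the motion of the nuclei change? Going from electronic energy to electronic energy with zero-point energy at B3LYP-D3(BJ)/def2-SVP in the gas phase lowers the barrier, counted from the reactant at its lowest located minimum, by 2.6 kcal/mol. The figure with that term included is a 43.1 kcal/mol barrier in electronic energy with zero-point energy above the reactant at its lowest located minimum at ωB97M-V/def2-TZVP//B3LYP-D3(BJ)/def2-SVP in the gas phase.

The enthalpy of activation is the enthalpy of the saddle point minus the enthalpy of the reactant. For this quantity the saddle point lies at a 43.5 kcal/mol barrier in enthalpy above the reactant at its lowest located minimum at ωB97M-V/def2-TZVP//B3LYP-D3(BJ)/def2-SVP in the gas phase.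

And once free energy is asked for? The answer is a 42.4 kcal/mol barrier in free energy (harmonic, 1 atm) above the reactant at its lowest located minimum at ωB97M-V/def2-TZVP//B3LYP-D3(BJ)/def2-SVP in the gas phase. Does the handling of the low modes count? Their treatment yields a 42.5 kcal/mol barrier in free energy (low modes after Grimme, 1 atm) above the reactant at its lowest located minimum at ωB97M-V/def2-TZVP//B3LYP-D3(BJ)/def2-SVP in the gas phase. Does the standard state count? The harmonic treatment there gives a 42.4 kcal/mol barrier in free energy (harmonic, 1 M) above the reactant at its lowest located minimum at ωB97M-V/def2-TZVP//B3LYP-D3(BJ)/def2-SVP in the gas phase. The low-mode treatment gives a 42.5 kcal/mol barrier in free energy (low modes after Grimme, 1 M) above the reactant at its lowest located minimum at ωB97M-V/def2-TZVP//B3LYP-D3(BJ)/def2-SVP in the gas phase.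

Where does the step lead? The path shows a -16.2 kcal/mol reaction energy in electronic energy between the minima at the two ends of the path at B3LYP-D3(BJ)/def2-SVP in the gas phase. The same path has a -13.1 kcal/mol reaction energy in electronic energy between the minima at the two ends of the path at ωB97M-V/def2-TZVP//B3LYP-D3(BJ)/def2-SVP in the gas phase. The products reach a -9.4 kcal/mol reaction energy in electronic energy between the separate, relaxed molecules of the two sides at ωB97M-V/def2-TZVP//B3LYP-D3(BJ)/def2-SVP in the gas phase. The blind forecast of -20.0 kcal/mol for the reaction energy in electronic energy between the separate, relaxed molecules of the two sides at ωB97M-V/def2-TZVP//B3LYP-D3(BJ)/def2-SVP in the gas phase came out 10.6 kcal/mol too low.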